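In `C[CH2:9][N:6](O)[CH:7]=[O:1]>>C[CH2:9][O:1]/[CH:7]=[N:6]/O` the bond to make is C9-O1 and the bond to break is C9-N6. This step is classed by the bonds that change in it: a carbon-oxygen bond forms, a carbon-nitrogen bond breaks, a carbon-nitrogen single bond becomes a double bond and a carbon-oxygen double bond becomes a single bond; the other members are steps that start from one molecule, taken from two public data sets and computed anew, that share this pattern. Membership goes by the changing bonds and by which of them share an atom, not by what else the molecule bears; the largest member has 10 non-hydrogen atoms. The reactant `C[CH2:9][N:6](O)[CH:7]=[O:1]` is a formamide: C7 carries one hydrogen, is double-bonded to O1 and has a single bond to N6. N6 carries three groups: the formyl carbon C7, a hydroxyl group and an ethyl group, attached through its methylene carbon C9. C9 bears a methyl group and two hydrogens. Counting along the chain, C9 is bonded to N6, N6 to C7 and C7 to O1, so C9 and O1 stand three bonds apart in the reactant. The ethyl group has to shift from N6 to O1, across the one carbon C7. N6-C7 rises to a double bond and C7-O1 drops to a single bond. At the saddle point C9, N6, C7 and O1 form a ring of four atoms. The product `C[CH2:9][O:1]/[CH:7]=[N:6]/O` has O1 as an ether oxygen between C9 and C7 and a new double bond from C7 to N6, drawn with O1 and the hydroxyl group on opposite sides of it. Both barriers are electronic energies in the gas phase, counted from the minimum at the reactant end of the path, on geometries from B3LYP-D3(BJ)/def2-SVP. This step's barrier reads 69.1 kcal/mol at B3LYP-D3(BJ)/def2-SVP and 71.3 kcal/mol at ωB97M-V/def2-TZVP, a move by +2.2 kcal/mol. In its class, 122 steps computed alike, the same change comes to -1.3 kcal/mol in the median and to between -2.6 kcal/mol and +2.0 kcal/mol in eight of ten: this step lies over the upper end of that span. The class moves by -1.3 kcal/mol in the median, by less than its allowance; on a single step the median may help or not; what carries over to a next step computed alike is the barrier at B3LYP-D3(BJ)/def2-SVP plus the class's median, with an allowance of 3.3 kcal/mol, as an estimate of the barrier at ωB97M-V/def2-TZVP: in the class itself that held for eight of ten or more of the steps. Left as it stands, this step's 69.1 kcal/mol at B3LYP-D3(BJ)/def2-SVP lies 2.2 kcal/mol from its barrier at ωB97M-V/def2-TZVP; once the median is added the distance is 3.5 kcal/mol (the sum: 67.8 kcal/mol): outside the allowance; on this step the median added makes the miss larger, not smaller. The 122 steps counted include this step.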